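How far along its path does the saddle point of this step lie, and does the step go with its class? The ring of atoms in which the bonds change can be read from the reaction as drawn: `FC(F)(F)c1ccc([N:3]=[N+:8]=[N-:4])cc1.NC(=O)[CH:9]=[CH2:7]>>NC(=O)[C@H:9]1[N:4]=[N:8][N:3](c2ccc(C(F)(F)F)cc2)[CH2:7]1`. At the saddle point the reacting atoms N3, N8, N4, C9 and C7 form a ring of five atoms. As drawn, from left to right, this step is a 1,3-dipolar cycloaddition of an azide to an alkene. The azide is an aryl azide: a benzene ring carries the chain of three nitrogens at one carbon and a trifluoromethyl group at the carbon para to it. In that chain N3 is the nitrogen bonded to the benzene ring, N8 is the central nitrogen with a formal positive charge, and N4 is the terminal nitrogen with a formal negative charge. The alkene is acrylamide, whose double bond runs between C9 and C7. C7 is the methylene end and carries two hydrogens. C9 carries one hydrogen and the primary amide group, so the carbonyl carbon of that group stands right next to the reacting atoms. Two new bonds are needed to close the ring. N3-C7 forms between the aryl-bearing nitrogen and the methylene end. N4-C9 forms between the terminal nitrogen and the carbon that bears the amide group. Each new bond thus links one end of the azide chain to one end of the alkene. N3-N8 drops to a single bond, as the drawn product shows, and C7-C9 drops to a single bond too. N4-N8 is drawn as a double bond on both sides of the arrow. The chain of three nitrogens stays connected throughout, and C7 stays joined to C9. In the product N3 bears the benzene ring with its para trifluoromethyl group, C7 is a ring methylene between N3 and C9, and C9 bears the amide group and is drawn as a stereocentre. N8 and N4 carry no formal charge in the product. Counted from the complex of the two partners, the energies are electronic, at B3LYP-D3(BJ)/def2-SVP in the gas phase; how far a bond has come is measured by the share made of its change in Wiberg bond order from end to end of the path. 18.6 kcal/mol up to the saddle point, -23.3 kcal/mol from end to end of the path. The saddle point in numbers: N3-C7 2.10 Å (bond order 0.35) and N4-C9 2.21 Å (bond order 0.32). On the mean the two forming bonds have come 34% of their way at the saddle point; the 434 steps of its class computed alike show a median of 35%, eight of ten between 26% and 39%: this step lies inside that span. Up to a reaction energy of -21.0 kcal/mol, their median, these steps make up the more downhill half, with saddle points at a median of 34%; the other half at 37%: in this class the bonds have come less far at the saddle points of the more downhill steps; this step is of the more downhill half. Three classes computed alike, in the order of their median reaction energies, each with that median and with the median of how far the bonds have come at its saddle points: 205 steps of the kind a 1,3-dipolar cycloaddition of a nitrile sulfide to an alkyne: -75.4 kcal/mol, 18%; this step's own class, 434 steps: -21.0 kcal/mol, 35%; 210 steps of the kind an electrocyclic ring opening of a cyclobutene: -9.5 kcal/mol, 45%. Within 9 points of the median of this step's class: there lie eight of ten or more of its steps, and so much a next step of the class has to allow for; less far the more downhill that next step is.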